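`CO[CH:2]=[CH2:5].N#Cc1cccc([C:10](=[O:7])[O:8][OH:1])c1>>CO[C@H:2]1[CH2:5][O:1]1.N#Cc1cccc([C:10]([OH:7])=[O:8])c1`

`[CH2:5]=[CH2:2].N#Cc1cccc([C:10](=[O:7])[O:8][OH:1])c1>>[CH2:5]1[CH2:2][O:1]1.N#Cc1cccc([C:10]([OH:7])=[O:8])c1`

One class holds both reactions shown: taken from left to right as drawn, either one is an epoxidation of an alkene by a peracid (the Prilezhaev reaction).

One change between the two: C2 carries a methoxy group in the methoxy member and a hydrogen in the hydrogen member. Left-hand side of each: an alkene with its C5-C2 double bond, plus a peracid, a cyano-substituted aryl ring holding the chain C10, O8, O1, H1, with O7 double-bonded to C10. Right-hand side of each: an epoxide, the three-membered ring of C2, C5 and O1, plus the carboxylic acid, where C10 bears O7, the former H1 is on O7, and O8 is double-bonded to C10. The bond changes are identical for both members. New on the right-hand side: C5-O1, C2-O1 and H1-O7. Gone from the left-hand side: O1-H1 and O1-O8. C5-C2 drops to a single bond, C10-O7 drops to a single bond, and O8-C10 rises to a double bond. Now the place of the changed group. It stands directly on an atom whose bonds change, on each side: the methoxy oxygen is bonded to C2, which is an alkene carbon on the left-hand side and a ring carbon on the right-hand side, bonded there to O1 and C5. The peracid and the carboxylic acid carry no part of it.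

Gas phase and electronic energy are common to the four reaction energies; the four numbers rest on the structures optimised at B3LYP-D3(BJ)/def2-SVP; a difference of 1.0 kcal/mol or less is too close to call; above that, the lower reaction energy is the more negative or less positive one; right-hand side less left-hand side, taken between the separate, relaxed molecules of the two sides: that is either member's reaction energy.

The reaction energies at B3LYP-D3(BJ)/def2-SVP are -48.5 kcal/mol (the methoxy member) and -47.9 kcal/mol (the hydrogen member): a difference of 0.6 kcal/mol, too close to call.

Taken at ωB97M-V/def2-TZVP, the reaction energy is -50.7 kcal/mol in the methoxy member's case and -49.4 kcal/mol in the hydrogen member's; the methoxy member's reaction energy is the lower of the two, by 1.3 kcal/mol.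

On paper, the hydrogen member's reaction forwards and the methoxy member's backwards add up to an exchange, whose energy is the hydrogen member's reaction energy less the methoxy member's.

Between B3LYP-D3(BJ)/def2-SVP and ωB97M-V/def2-TZVP the shifts in reaction energy are -2.2 kcal/mol for the methoxy member, -1.5 kcal/mol for the hydrogen member; that takes the difference from +0.6 kcal/mol to +1.3 kcal/mol: a change of 0.7 kcal/mol.

The count for this class covers 756 pairs built from 492 reactions: one reaction energy shifts by 1.8 kcal/mol and a pair's difference by 0.2 kcal/mol (median sizes); in eight pairs out of ten the difference changes by 0.5 kcal/mol at most; a lower member is named at B3LYP-D3(BJ)/def2-SVP in 418 pairs; at ωB97M-V/def2-TZVP that member stays lower in 390, gives way in none, and the call is too close in 28; this pair is one of the pairs counted for the class.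

On a further pair from this class, estimate the difference at ωB97M-V/def2-TZVP by the one at B3LYP-D3(BJ)/def2-SVP; eight times out of ten the two lie within 0.5 kcal/mol; of the 418 ranked pairs the ranking survives in 390; one reaction energy alone shifts by 1.8 kcal/mol in the median, at least double the 0.2 kcal/mol of a difference; the counts compare one setting with the other and give no verdict on either level.

The rule, applied to this pair, misses by 0.7 kcal/mol, outside the 0.5 kcal/mol allowed; and a ranking is possible at ωB97M-V/def2-TZVP (the methoxy member lower) but not at B3LYP-D3(BJ)/def2-SVP.

How often such an estimate holds was counted on some computed cases of the class; for further cases it may hold less often.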